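`C[C@:1]1([CH:8]=O)[CH:2]=[CH:6][CH:7]=[C:5]1c1cccnc1`

Take nothing on trust and start with the drawing. C1 is a ring carbon that bears a methyl group and the formyl carbon C8, and its ring neighbours are C2 and C5. C2 bears a hydrogen, and C5 bears a pyridine ring. The central ring of the reactant has five carbons. The step as drawn is `C[C@:1]1([CH:8]=O)[CH:2]=[CH:6][CH:7]=[C:5]1c1cccnc1>>C[C:1]1=[C:5](c2cccnc2)[CH:7]=[CH:6][C@@H:2]1[CH:8]=O`. The step drawn here, read from left to right, is a [1,5]-sigmatropic shift of an acyl group around a cyclopentadiene ring. C8-C1 breaks and C8-C2 forms, so the formyl group ends up on C2, which keeps its hydrogen, and C1 is left with its methyl group. On the drawing, C1-C5 rises to a double bond and C6-C7 rises to a double bond. C2-C6 drops to a single bond and C7-C5 drops to a single bond.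

What should a reader expect from these structures alone? The forecaster pictured one transition state with C8 bridging C1 and C2. It reasoned that the carbonyl pi system could overlap the ring pi system and steady that bridge. The forecaster concluded that the formyl group should migrate easily. It expected C8 to sit symmetrically between C1 and C2, so the transition state should lie roughly midway. The breaking and forming bonds should change in concert, with neither clearly ahead of the other. The path should run as one continuous stage, with no intermediate on the way.

Now the atoms themselves, as computed. Barriers are counted from the minimum at the reactant end of the path; unless something else is named they are given in electronic energy, in the gas phase, at B3LYP-D3(BJ)/def2-SVP. Bond orders are Wiberg bond orders in the IAO basis.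

How far does C8 stand from C2 near the reactant end, and how long is C8-C1 there? At 1% of the stretch of the path in which the bonds change the electronic energy at B3LYP-D3(BJ)/def2-SVP in the gas phase is 3.3 kcal/mol above the minimum at the reactant end of the path, with C8-C2 at 2.24 Å (bond order 0.09), C8-C1 at 1.57 Å (0.86).

Where on that stretch does the transition state lie? The transition state lies at 41% of the stretch of the path in which the bonds change.

How high is the barrier that C8 must cross there? The calculation gives a 15.5 kcal/mol barrier in electronic energy above the minimum at the reactant end of the path at ωB97M-V/def2-TZVP//B3LYP-D3(BJ)/def2-SVP in the gas phase. Beside it stands a 15.3 kcal/mol barrier in electronic energy above the minimum at the reactant end of the path at B3LYP-D3(BJ)/def2-SVP in the gas phase. The blind forecast of 19.0 kcal/mol for the barrier in electronic energy above the minimum at the reactant end of the path at B3LYP-D3(BJ)/def2-SVP in the gas phase came out 3.7 kcal/mol too high.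

How far have C8-C1 and C8-C2 got by then? The blind forecast that the transition state would be central holds: the two forming and breaking bonds have made 51% of their change in bond order at the transition state, on average: by that measure (under 40% early, over 60% late) it is central; where it lies on the way, in per cent of the stretch, is another measure.

Do C8-C1 and C8-C2 move one after the other? The blind forecast that the two bonds would change together along the path holds: along the path C8-C1 and C8-C2 change together.

How many stages does the path have? The forecast that the path would run in one stage holds: the path has a single stage.

And how do C8-C2 and C8-C1 stand on the product side of the transition state? At 50% of the stretch of the path in which the bonds change the electronic energy at B3LYP-D3(BJ)/def2-SVP in the gas phase is 12.4 kcal/mol above the minimum at the reactant end of the path, with C8-C2 at 1.71 Å (bond order 0.69), C8-C1 at 1.99 Å (0.26).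

The point at 50% of that stretch is not the path's end: its energy stands 10.9 kcal/mol above the minimum at the product end of the path. The step comes out with a reaction energy of 1.5 kcal/mol in electronic energy between the minima at the two ends of the path at B3LYP-D3(BJ)/def2-SVP in the gas phase.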